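I start with what is drawn. I write the fluoro member down: `C[C:7](F)=[CH2:6].Fc1cc(F)cc([C:10](=[O:9])[O:2][OH:1])c1>>C[C@:7]1(F)[CH2:6][O:1]1.Fc1cc(F)cc([C:10]([OH:9])=[O:2])c1`. The peracid is `[O:9]=[C:10]([O:2][OH:1])c1cc(F)cc(F)c1`, and its terminal oxygen O1 carries H1 and is bonded to O2. The alkene is `[CH2:6]=[C:7](C)F`: C6 is a bare methylene end, and C7 bears a methyl group and a fluorine. In the methyl member the same peracid meets `[CH2:6]=[C:7](C)C`, where C7 bears two methyl groups. One group changes, and it stands directly on C7, an atom that gains a bond to O1.

I list what must happen. C6-O1 and C7-O1 form. O1-O2 breaks. O1-H1 breaks, and H1-O9 forms. C6-C7 drops to a single bond. O2-C10 rises to a double bond, and C10-O9 drops to a single bond.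

Now the forecast made from these structures alone. The forecaster reasoned that the peracid would attack the alkene as an electrophile. It expected the barrier to depend on how electron-rich the double bond was. A methyl group on C7 should push electron density into that double bond. It should also help carry positive charge on the carbons. A fluorine on C7 should pull density away through the sigma framework, and its lone pairs should give back only part of that. The forecaster concluded that the fluoro member would have the less nucleophilic double bond. The forecaster expected the methyl member to have the lower barrier, and it guessed a size for the gap.

Unless something else is named, barriers are counted from the separated molecules and given in electronic energy, in the gas phase, at ωB97M-V/def2-TZVP//B3LYP-D3(BJ)/def2-SVP. The blind forecast that the methyl member would have the lower barrier holds: the barrier in electronic energy above the separated molecules at ωB97M-V/def2-TZVP//B3LYP-D3(BJ)/def2-SVP in the gas phase for the methyl member, 18.8 kcal/mol, is lower than that for the fluoro member, 22.3 kcal/mol. As for the size of the gap, the blind forecast of 3.5 kcal/mol for the gap by which the methyl member would lie below the other, both barriers taken in electronic energy above the separated molecules at ωB97M-V/def2-TZVP//B3LYP-D3(BJ)/def2-SVP in the gas phase, came out exactly right, which counts as a hit. Stated for the swap on C7, the barrier in electronic energy above the separated molecules at ωB97M-V/def2-TZVP//B3LYP-D3(BJ)/def2-SVP in the gas phase of the fluoro member lies 3.5 kcal/mol above that of the methyl member.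

Now each transition state. The bond orders are of Wiberg's kind, in the IAO basis and the charges are IAO charges, at B3LYP-D3(BJ)/def2-SVP. The transition state is early in both members.

I start at the changed carbon. The bond forming there is C7-O1. The two members are about the same in the share of its change in bond order that C7-O1 has made, the share of its change in bond order that H1-O9 has made, the share of its change in bond order that O1-H1 has made, the share of its change in bond order that O1-O2 has made, the charge on O1, the charge on H1, the charge on O2 and the charge on O9, all at the transition state. What remains is C6-O1 at the methylene end: the share of its change in bond order that C6-O1 has made at the transition state of the fluoro member, 39%, is larger than that at the transition state of the methyl member, 33%.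

The charges come next. I go to the carbon with the swapped group: the charge on C7 at the transition state of the fluoro member, 0.40 e, is more positive than that at the transition state of the methyl member, 0.15 e. The methylene carbon shows -0.24 e on C6 at the transition state of the fluoro member and -0.22 e on C6 at the transition state of the methyl member.

Now the fluoro member alone. O1-O2 is further along than C7-O1 at the transition state of the fluoro member, and at the transition state of the fluoro member, H1-O9 is less advanced than O1-O2. At the transition state of the fluoro member, O1-H1 is less advanced than C6-O1.

Now the methyl member alone. At the transition state of the methyl member, C7-O1 is further along than O1-H1, and at the transition state of the methyl member, O1-O2 is further along than H1-O9. C6-O1 is further along than O1-H1 at the transition state of the methyl member.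

Where does the step end? The reaction energy in electronic energy between the separate, relaxed molecules of the two sides at ωB97M-V/def2-TZVP//B3LYP-D3(BJ)/def2-SVP in the gas phase for the methyl member, -52.4 kcal/mol, is higher than that for the fluoro member, -54.5 kcal/mol.

One pair of barriers remains. The barrier in electronic energy above the separated molecules at B3LYP-D3(BJ)/def2-SVP in the gas phase for the fluoro member, 11.1 kcal/mol, is higher than that for the methyl member, 8.6 kcal/mol.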